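What do people mean by the barrier of this step, when one saddle point seems to carry several different numbers?

Let us start from the drawing: `c1coc(/[CH:7]=[CH:8]/[CH:4]=[CH2:1])c1.c1coc(C[CH:3]=[O:6])n1>>c1coc([C@@H:7]2[CH:8]=[CH:4][CH2:1][C@@H:3](Cc3ncco3)[O:6]2)c1`. In the left-hand molecule the chain C7, C8, C4, C1 is a diene, with a furyl group on C7 and a methylene end at C1. In the right-hand molecule C3 is an aldehyde carbon, double-bonded to O6, and a methylene group links it to an oxazole ring.

The step drawn here, read from left to right, is a hetero-Diels-Alder reaction of a diene with a heterodienophile.

The new bonds are C1-C3 and C7-O6, and they close a ring. C1-C4, C8-C7 and C3-O6 each drop to a single bond, while C4-C8 gains double-bond character. The transition state is exo, and its reacting atoms form a ring of six.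

Before any calculation, the forecaster reasoned that the aldehyde has no strong inductive activation. It expected the strong carbon-oxygen double bond to push the barrier above those of all-carbon cycloadditions. The diene's need to reach an s-cis geometry should add to that. For the overall energy, the forecaster reasoned that two pi bonds become two sigma bonds. It expected the strong carbonyl pi bond to make the step release less energy than an all-carbon cycloaddition. Lost conjugation between the furyl ring and the diene should cost a little as well.

Now we need a convention: unless something else is named, an energy here is an electronic energy at ωB97M-V/def2-TZVP on geometries from B3LYP-D3(BJ)/def2-SVP in the gas phase and a barrier is counted from the separated molecules. On that footing the saddle point stands at a barrier of 23.6 kcal/mol in electronic energy above the separated molecules at ωB97M-V/def2-TZVP//B3LYP-D3(BJ)/def2-SVP in the gas phase.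

The blind forecast of 24.0 kcal/mol for the barrier in electronic energy above the separated molecules at ωB97M-V/def2-TZVP//B3LYP-D3(BJ)/def2-SVP in the gas phase turned out 0.4 kcal/mol too high, which counts as a hit.

That is one number, and the kind of energy can change. Zero-point energy brings a barrier of 25.7 kcal/mol in electronic energy with zero-point energy above the separated molecules at ωB97M-V/def2-TZVP//B3LYP-D3(BJ)/def2-SVP in the gas phase.

The enthalpy of activation is the heat content of the saddle point minus that of the separated molecules, with zero-point and thermal energy included. Here that kind of energy yields a barrier of 24.9 kcal/mol in enthalpy above the separated molecules at ωB97M-V/def2-TZVP//B3LYP-D3(BJ)/def2-SVP in the gas phase.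

Free energy brings in a barrier of 38.3 kcal/mol in free energy (harmonic, 1 atm) above the separated molecules at ωB97M-V/def2-TZVP//B3LYP-D3(BJ)/def2-SVP in the gas phase. Grimme's treatment of the low modes gives a barrier of 39.9 kcal/mol in free energy (low modes after Grimme, 1 atm) above the separated molecules at ωB97M-V/def2-TZVP//B3LYP-D3(BJ)/def2-SVP in the gas phase. The standard state is the remaining choice, and it leads to a barrier of 36.4 kcal/mol in free energy (harmonic, 1 M) above the separated molecules at ωB97M-V/def2-TZVP//B3LYP-D3(BJ)/def2-SVP in the gas phase and a barrier of 38.0 kcal/mol in free energy (low modes after Grimme, 1 M) above the separated molecules at ωB97M-V/def2-TZVP//B3LYP-D3(BJ)/def2-SVP in the gas phase.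

The level of theory can change too: one set of structures, the saddle point and the minima on both sides as optimised at B3LYP-D3(BJ)/def2-SVP, gives a barrier in electronic energy above the separated molecules in the gas phase of 18.2 kcal/mol at B3LYP-D3(BJ)/def2-SVP, 16.9 kcal/mol at B3LYP-D3(BJ)/6-31G(d), 16.4 kcal/mol at PBE0-D3(BJ)/def2-SVP, 23.9 kcal/mol at ωB97X-D/def2-TZVP and 23.6 kcal/mol at ωB97M-V/def2-TZVP. Set against B3LYP-D3(BJ)/def2-SVP, B3LYP-D3(BJ)/6-31G(d)//B3LYP-D3(BJ)/def2-SVP lowers the barrier, counted from the separated molecules, by 1.3 kcal/mol; both barriers are in electronic energy in the gas phase. Likewise, set against B3LYP-D3(BJ)/def2-SVP, PBE0-D3(BJ)/def2-SVP//B3LYP-D3(BJ)/def2-SVP lowers the barrier, counted from the separated molecules, by 1.8 kcal/mol; both barriers are in electronic energy in the gas phase. In the same way, set against B3LYP-D3(BJ)/def2-SVP, ωB97X-D/def2-TZVP//B3LYP-D3(BJ)/def2-SVP raises the barrier, counted from the separated molecules, by 5.7 kcal/mol; both barriers are in electronic energy in the gas phase.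

Where does the step lead? The path shows a reaction energy of -21.8 kcal/mol in electronic energy between the minima at the two ends of the path at ωB97M-V/def2-TZVP//B3LYP-D3(BJ)/def2-SVP in the gas phase. The geometry's own level gives a reaction energy of -16.5 kcal/mol in electronic energy between the minima at the two ends of the path at B3LYP-D3(BJ)/def2-SVP in the gas phase. The separated species show a reaction energy of -26.1 kcal/mol in electronic energy between the separate, relaxed molecules of the two sides at ωB97M-V/def2-TZVP//B3LYP-D3(BJ)/def2-SVP in the gas phase.

The blind forecast of -16.0 kcal/mol for the reaction energy in electronic energy between the separate, relaxed molecules of the two sides at ωB97M-V/def2-TZVP//B3LYP-D3(BJ)/def2-SVP in the gas phase turned out 10.1 kcal/mol too high.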